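I start at the reactant end, where every bond stands as drawn: `C[C:6](=[CH2:8])[N-:9][N+:7]#[C:5]C1OCCO1`. I walk along the chain. C8 is a methylene end, joined by a double bond to C6. C6 carries a methyl group and a single bond to N9. N9 bears the negative charge and is bonded to N7. N7 bears the positive charge and is joined by a triple bond to C5. C5 carries one substituent. That substituent is a five-membered ring with two oxygen atoms. The chain C8, C6, N9, N7, C5 has C8 and C5 as its two ends.

Now the other side of the arrow: `C[C:6]1=[N:9][N:7]=[C:5](C2OCCO2)[CH2:8]1`. I compare the two drawings atom by atom. One bond forms, C5-C8. So the ends of the chain meet. The product holds a new five-membered ring beside the old one. C6-C8 drops to a single bond. N9-C6 rises to a double bond. C5-N7 is drawn triple on one side and double on the other. The substituent ring is drawn alike on both sides. The formal charges on N9 and N7 are gone in the product.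

The step drawn here, read from left to right, is a 1,5-electrocyclisation of an N-vinyl nitrile imine.

I fix my terms for the bonds. Bond orders are Wiberg bond orders in the IAO basis. I fix my terms for the energies: the setting, unless another is named: electronic energy, B3LYP-D3(BJ)/def2-SVP, the gas phase; a barrier is measured from the minimum at the reactant end of the path.

I go to the two atoms of the new bond, C5 and C8. 3% into the stretch of the path in which the bonds change, the electronic energy at B3LYP-D3(BJ)/def2-SVP in the gas phase stands at 13.2 kcal/mol above the minimum at the reactant end of the path; C5-C8 is 2.68 Å long (bond order 0.13).

How high is the barrier to closing C5-C8? The calculation gives a barrier of 16.8 kcal/mol at B3LYP-D3(BJ)/def2-SVP in the gas phase, in electronic energy, above the minimum at the reactant end of the path. Beside it stands a barrier of 14.1 kcal/mol at ωB97M-V/def2-TZVP//B3LYP-D3(BJ)/def2-SVP in the gas phase, in electronic energy, above the minimum at the reactant end of the path.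

Where does the transition state lie on the way to C5-C8? The transition state comes at 29% of the stretch of the path in which the bonds change. How long is C5-C8 at that point? 29% into the stretch of the path in which the bonds change, the electronic energy at B3LYP-D3(BJ)/def2-SVP in the gas phase stands at 16.8 kcal/mol above the minimum at the reactant end of the path; C5-C8 is 2.41 Å long (bond order 0.31). How far has the forming bond C5-C8 come there, by its bond order? Early or late is judged here by the bond order: the forming bond has come 25% of its way at the transition state (early under 40%, late over 60%), which makes it early; the place on the way, in per cent of the stretch, is a second measure. Along the path the bonds change in one stage.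

Where is C5-C8 half changed? C5-C8 is half changed at 48% of the stretch of the path in which the bonds change.

I look at C5-C8 once more. 51% into the stretch of the path in which the bonds change, the electronic energy at B3LYP-D3(BJ)/def2-SVP in the gas phase stands at 11.9 kcal/mol above the minimum at the reactant end of the path; C5-C8 is 2.18 Å long (bond order 0.58). At 51% of that stretch the path is not yet at its end: the energy there lies 52.2 kcal/mol above the minimum at the product end of the path. The step comes with a -40.3 kcal/mol reaction energy at B3LYP-D3(BJ)/def2-SVP in the gas phase, in electronic energy, between the minima at the two ends of the path. With the geometries unchanged, a better level, ωB97M-V/def2-TZVP, gives this step a reaction energy of -51.3 kcal/mol.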